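`CO[CH:1]=[C:5]=O.C1[CH:8]=[CH:9]1`

A methoxy group and one hydrogen sit on C1 of the ketene in `CO[CH:1]=[C:5]=O.C1[CH:8]=[CH:9]1>>CO[C@H:1]1[C:5](=O)[C@@H:8]2C[C@H:9]12`, and C5 next to it carries the carbonyl oxygen and no further substituent. The step drawn here, read from left to right, is a [2+2] cycloaddition of a ketene with an alkene to a cyclobutanone. The left-hand molecule is methoxyketene: C1, C5 and the carbonyl oxygen form a chain with two consecutive double bonds, C1-C5 and the carbon-oxygen bond of the carbonyl group. The methoxy oxygen links C1 to a methyl group. The right-hand molecule is cyclopropene, a three-membered ring of C8, C9 and one methylene carbon. C8 and C9 are joined by a double bond, each bears one hydrogen, and each is bonded to the methylene carbon. The two alkene carbons carry identical groups as drawn, so the labels alone tell C8 from C9. The bonding changes involve C1, C5, C8 and C9. C1 of the ketene bonds to C9 of the alkene, so C1-C9 forms, and C5 bonds to C8, so C5-C8 forms. C1-C5 drops to a single bond, and C8-C9 drops to a single bond. Two bonds form and none breaks. The product has a four-membered ring of C1, C5, C8 and C9, fused along C8-C9 to the three-membered ring that holds the methylene carbon. In it C5 is a ring ketone carbon, C1 bears the methoxy group and one hydrogen, and C8 and C9 each bear one hydrogen. C1, C8 and C9 are stereocentres, with the configurations given in the product as drawn. Barriers from the separated molecules, in electronic energy, in the gas phase, on geometries optimised at B3LYP-D3(BJ)/def2-SVP. Between B3LYP-D3(BJ)/def2-SVP and ωB97M-V/def2-TZVP this step's barrier moves by +5.2 kcal/mol: from 4.4 kcal/mol to 9.6 kcal/mol. Its class, 86 steps computed alike, has a median of +5.5 kcal/mol for that change, with eight of ten from +4.8 kcal/mol to +6.7 kcal/mol: this step lies inside that span. What to allow for on a next step of this class computed alike: 1.2 kcal/mol around the barrier at B3LYP-D3(BJ)/def2-SVP with the class's median added, as in eight of ten or more of these steps. For this step the sum is 9.9 kcal/mol and the barrier at ωB97M-V/def2-TZVP 9.6 kcal/mol: 0.3 kcal/mol apart, within the allowance.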